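Problem. A secondary amide gives up methane: `CCC[NH:8][C:5](=O)[CH3:3]>>CCC[N:8]=[C:5]=O.[CH4:3]`. How high is the barrier of this step, and what is its reaction energy? Unless something else is named, an energy here is an enthalpy at ωB97X-D3/def2-TZVP in the gas phase, and a barrier is counted from the reactant as the data set optimised it. The energies at ωB97X-D3/def2-TZVP are those of the data set of Grambow, Pattanaik and Green; the set checked that the motion of the imaginary mode fits the bonds that change and reports no path followed down from the saddle point; bond orders, charges and any energy named at B3LYP-D3(BJ)/def2-SVP are ours, on the data set's geometries.

Solution. Read the drawn structures to begin with. In the reactant `CCC[NH:8][C:5](=O)[CH3:3]`, N8 carries a propyl chain, the hydrogen H8 and the carbonyl carbon C5, and C5 in turn carries the methyl carbon C3. On the product side stand the isocyanate `CCC[N:8]=[C:5]=O` and methane `[CH4:3]`. Methane holds both C3 and H8, so C3-H8 forms, N8-H8 breaks and C5-C3 breaks. N8-C5, drawn single in the amide, rises to a double bond in the isocyanate.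

What shape does the saddle point have? H8 sits on N8, C3 sits on C5, and N8 and C5 are neighbours, so the reacting atoms N8, C5, C3 and H8 form a ring of four atoms.

Where does H8 stand between its two partners, and how stretched is the bond to the methyl group? The calculation gives 1.34 Å for C3-H8 and 1.34 Å for N8-H8 and 1.93 Å for C5-C3 at the transition state. For reference, the amide has N8-H8 measuring 1.00 Å in the reactant as the data set optimised it and C5-C3 measuring 1.51 Å.

How much bonding is left in each of these contacts? Charges are IAO charges and bond orders are Wiberg bond orders in the IAO basis, at B3LYP-D3(BJ)/def2-SVP on the data set's geometries. The calculation gives C3-H8 with a bond order of 0.37 at the transition state, N8-H8 with a bond order of 0.35 and C5-C3 with a bond order of 0.43. The bond that stays in the isocyanate appears as N8-C5 with a bond order of 1.51.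

Of the two bonds to H8, which has come further? N8-H8 is further along than C3-H8 at the transition state: N8-H8 stands at 62% of its change in bond order at the transition state, and C3-H8 stands at 38% of its change in bond order. For the methyl group's old bond, C5-C3 stands at 56% of its change in bond order. Does the saddle point look like one side or the other? On average the three forming and breaking bonds have made 52% of their change in bond order on average, and this is a central transition state.

Does the methyl carbon pick up charge while it hangs between C5 and H8? The calculation gives C3 with a charge of -0.45 e in the reactant as the data set optimised it and C3 with a charge of -0.61 e at the transition state.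

What kind of motion carries the molecule over the top? The saddle point has a single imaginary frequency of 1853i cm-1.

Now the question that was asked: what does it cost to hold three bonds in this state within a four-atom ring? The calculation gives an 80.8 kcal/mol barrier in enthalpy at ωB97X-D3/def2-TZVP in the gas phase (above the reactant as the data set optimised it). How do the two sides compare in energy? The calculation gives a reaction energy of 12.7 kcal/mol in enthalpy at ωB97X-D3/def2-TZVP in the gas phase (between the two sides as the data set optimised them). For the way back, methane adding to the isocyanate, it gives a reverse barrier of 68.1 kcal/mol in enthalpy at ωB97X-D3/def2-TZVP in the gas phase (above the products as the data set optimised them together, as one complex).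

The answer: a barrier of 80.8 kcal/mol in enthalpy at ωB97X-D3/def2-TZVP in the gas phase (above the reactant as the data set optimised it); a reaction energy of 12.7 kcal/mol in enthalpy at ωB97X-D3/def2-TZVP in the gas phase (between the two sides as the data set optimised them).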